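`CC(C[CH:3](C)N)[C:8](C)=[O:1]`

Which bonds have to be made and broken? Take C3-C8 and O1-H3 as the two to be made and C3-H3 as the one to be broken, and read them off this reaction: `CC(C[CH:3](C)N)[C:8](C)=[O:1]>>CC1C[C:3](C)(N)[C:8]1(C)[OH:1]`. You are looking at one reaction step. By its class are meant the steps of two public data sets, computed anew, that share its pattern of bonds formed, broken and changed in order between the same elements.

What do you start from? An open-chain amino ketone. C8 is its carbonyl carbon: it holds O1 by a double bond, it bears a methyl group, and its third neighbour is a methine carbon with a methyl group of its own. From that methine carbon a methylene group leads on to C3. Besides that methylene group, C3 bears H3, a methyl group and an amino group. How far apart are the two carbons that must join? Two carbon atoms stand between C3 and C8 along the chain. And where does the oxygen find its hydrogen? O1 bears none in the reactant, and the hydrogen that reaches it is H3, from C3.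

Now you can say what changes. C3-H3 breaks and O1-H3 forms, so H3 ends on oxygen. C3-C8 forms in the same step, and C8-O1 drops to a single bond. At the saddle point C3, H3, O1 and C8 form a ring of four atoms. All three methyl groups and the amino group remain on their carbons as drawn.

What is new in the product? A cyclobutane ring of four carbons, closed by C3-C8, with C3 bearing its methyl and amino groups and C8 its methyl group and a hydroxyl group.

Gas phase, electronic energies, barriers from the minimum at the reactant end of the path; the geometries come from B3LYP-D3(BJ)/def2-SVP. 86.4 kcal/mol at B3LYP/def2-SVP, 85.1 kcal/mol at B3LYP-D3(BJ)/def2-SVP: this step's barrier moves by -1.3 kcal/mol between the two. Among the 95 steps of its class computed alike the median move is -0.5 kcal/mol; between -1.4 kcal/mol and 0.0 kcal/mol lie eight of ten: this step lies inside that span. The class's median move, -0.5 kcal/mol, is small: what counts on a next step of this class computed alike is the allowance: the barrier at B3LYP/def2-SVP with the median added came within 0.9 kcal/mol of the barrier at B3LYP-D3(BJ)/def2-SVP in eight of ten or more of these steps. This step's own sum, 85.9 kcal/mol, misses its barrier at B3LYP-D3(BJ)/def2-SVP by 0.8 kcal/mol: within the allowance; with nothing added the two barriers lie 1.3 kcal/mol apart; this step is itself among the 95 steps counted.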